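The forecaster reasoned from `CO[c:3]1o[cH:8][cH:4][cH:7]1.COC(=O)OC[CH:9]=[O:6]>>COC(=O)OC[C@H:9]1[C@@:3]2(OC)O[C@H:8]([CH:4]=[CH:7]2)[O:6]1` that the methoxy group on C3 would make the five-membered ring electron-rich. That is already an inference, so what can be read off with certainty before anything else is assumed? The step drawn here, read from left to right, is a hetero-Diels-Alder reaction of a diene with a heterodienophile. Partner A is `CO[c:3]1[cH:7][cH:4][cH:8]o1`, which bears C3, C4, C7 and C8, and partner B is `COC(=O)OC[CH:9]=[O:6]`, which bears O6 and C9. Two bonds form, C3-C9 and C8-O6. C7-C4 rises to a double bond, C3-C7 drops to a single bond, C4-C8 drops to a single bond, and C9-O6 drops to a single bond. The ring oxygen stays bonded to both C3 and C8, and the methoxy group stays on C3. The drawing fixes which atoms must meet. Timing and price have to come from somewhere else.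

The forecaster reasoned that the occupied orbital would come from the ring and the empty one from the carbonyl. It reasoned that C9 would be the electrophilic end of that carbonyl. The forecaster expected C3-C9 to be the more advanced bond at the transition state. It expected C8-O6 to lag and to stay distinctly longer. The forecaster argued that the ring would pay for losing its delocalisation. It thought the aldehyde would not be strongly activated, which should add to the height of the barrier. The forecaster pictured a transition state roughly midway between the reactants and the bicyclic product.

What has to be established before any of this can be tested? Does one saddle point link the two sides? The path runs in one stage, and the saddle point shows a single imaginary frequency of 548i cm-1. At the transition state the reacting atoms form a ring of six atoms, and the path is exo.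

How long are the two new bonds at that point? The optimised structure has C3-C9 measuring 1.93 Å at the transition state. The forecast of 2.05 Å for C3-C9 proved 0.12 Å too long, which counts as a hit. For the carbon-oxygen bond the same geometry offers C8-O6 measuring 1.95 Å; the forecast of 2.35 Å for C8-O6 proved 0.40 Å too long. What are these distances to become? The path ends with C3-C9 measuring 1.59 Å at the product end of the path and C8-O6 measuring 1.45 Å.

A length describes geometry; the amount of bonding needs a second measure. Here charges are IAO charges and bond orders are Wiberg bond orders in the IAO basis, at B3LYP-D3(BJ)/def2-SVP. The two new bonds stand with C3-C9 with a bond order of 0.53 at the transition state and C8-O6 with a bond order of 0.41. And the bonds being rebuilt? The ring has C7-C4 with a bond order of 1.62, C3-C7 with a bond order of 1.15 and C4-C8 with a bond order of 1.23, while the carbonyl keeps C9-O6 with a bond order of 1.33. How far has each forming bond travelled between its two ends? C3-C9 stands at 59% of its change in bond order, and C8-O6 stands at 45% of its change in bond order. On average the two forming bonds stand at 52% of their change in bond order, with a synchronicity of 0.87 at the transition state. Where does the saddle point sit? The blind forecast that the transition state would be central holds: the saddle point is central.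

Has charge moved between the partners at this point? Partner A has given up 0.31 e of charge at the transition state, and partner B has taken up 0.31 e of charge at the transition state. A single atom makes the check concrete: the calculation has -0.36 e on O6 at the reactant end of the path against -0.47 e on O6 at the transition state.

What does reaching this geometry cost? Energies are given in electronic energy at ωB97M-V/def2-TZVP//B3LYP-D3(BJ)/def2-SVP in the gas phase and a barrier is counted from the separated molecules, unless something else is named. Each partner has to deform, and the two parts of that bill can be compared directly. The electronic distortion energy of partner B at B3LYP-D3(BJ)/def2-SVP in the gas phase, 21.7 kcal/mol, is smaller than that of partner A, 31.9 kcal/mol. Can the attraction between the deformed partners pay for it? The 31.9 kcal/mol of electronic energy to distort partner A, the 21.7 kcal/mol of electronic energy to distort partner B and the electronic interaction energy of -31.9 kcal/mol between them add up to the barrier of 21.7 kcal/mol in electronic energy above the separated molecules at B3LYP-D3(BJ)/def2-SVP in the gas phase.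

How do the two ends of the step compare? The calculation separates them by a reaction energy that comes to -3.2 kcal/mol in electronic energy between the separate, relaxed molecules of the two sides at ωB97M-V/def2-TZVP//B3LYP-D3(BJ)/def2-SVP in the gas phase. One height remains to be checked. The step carries a barrier that comes to 24.2 kcal/mol in electronic energy above the separated molecules at ωB97M-V/def2-TZVP//B3LYP-D3(BJ)/def2-SVP in the gas phase. The blind forecast of 24.0 kcal/mol for the barrier in electronic energy above the separated molecules at ωB97M-V/def2-TZVP//B3LYP-D3(BJ)/def2-SVP in the gas phase proved 0.2 kcal/mol too low, which counts as a hit.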